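On seeing the reaction `C=C1[C@@H](/C=C/C2C(=O)OCC=2)[C@@]2(CCC(=O)[C@](C)([C@H]2CC1)[CH:3]=[O:6])C.C1[N:9]([C:4]2=[CH:1]COCC2)[C@@H](CC1)C([OH:7])=O>>O=C1OCC=C1/C=C/[C@@H]1C(=C)CC[C@H]2[C@@]1(C)CCC(=O)[C@@]2(C)[C@@H:3]([C@@H:1]1/[C:4](=[N+:9]2/CCC[C@H]2C([O-:7])=O)CCOC1)[OH:6]` the forecaster thought that the enamine carbon C1 would attack the aldehyde carbon C3 and that the acid would deliver H7 to O6.

As drawn, the step is an addition of a proline enamine to an aldehyde.

In the enamine, N9 is joined to C4, C4 is double-bonded to C1, and the acid group carries H7 on O7. In the substrate, C3 stands on a quaternary ring carbon that also bears a methyl group and the ketone carbonyl. In the product, C3-C1 is a new bond, O6 carries the former H7, C4-C1 and C3-O6 have become single bonds, C4 is double-bonded to N9, N9 bears a positive formal charge, and O7 bears a negative one.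

The forecaster reasoned that in the gas phase the separated charges would cost too much energy. It expected H7 to move far enough to neutralise the alkoxide as it formed. It pictured H7 between O7 and O6 and somewhat closer to O6.

The forecaster expected a fairly short C3-C1 distance because the enamine should be a strong donor and the acid should pull C3 forward. The forecaster reasoned that the quaternary neighbour of C3 and the ring around C1 would obstruct the attack. It thought this should keep the transition state slightly earlier in that distance.

The same obstruction should put the barrier above that of a simple aldehyde. The forecaster judged that the neighbouring ketone would make the aldehyde somewhat more electrophilic and partly offset the obstruction. The forecaster assumed that the acid would be bound to the carbonyl in the reactants, and it reasoned that the barrier should be counted from that arrangement.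

Now the calculation. Numbers mean gas-phase electronic energy, measured from the complex of both partners.

A neural network potential named OrbMol v2 produced both energies and geometries.

The energy balance of the step is a reaction energy of 6.2 kcal/mol, from the first minimum to the last. The step carries a 20.1 kcal/mol barrier. The blind forecast of 15.0 kcal/mol for the barrier was 5.1 kcal/mol too low. Just one starting arrangement and conformer of the partners was followed.

The geometry of the saddle point comes next, beginning with the carbon-carbon contact, which shows C3-C1 measuring 2.03 Å in the transition structure. The guess of 1.98 Å for C3-C1 was 0.05 Å too short. The product has C3-C1 measuring 1.59 Å at the path's end.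

Wiberg bond orders stem from GFN2-xTB. The saddle point has a C3-C1 bond order of 0.43 at the saddle and a C3-O6 bond order of 1.46 around the aldehyde carbon. On the enamine side it has a C4-C1 bond order of 1.34 and an N9-C4 bond order of 1.38.

The proton remains. The acid of the reactant has an H7-O7 distance of 0.98 Å at the path's start. The saddle point has an H7-O7 bond order of 0.68 in the transition state and an O6-H7 bond order of 0.15. The product has an O6-H7 length of 1.01 Å at the path's end. O6-H7 at the saddle point, 1.47 Å, is longer than H7-O7, 1.02 Å. The blind forecast of 1.20 Å for O6-H7 in the transition state came out 0.27 Å too short. The potential stands in for ωB97M-V/def2-TZVPD. The energy of the saddle point was lowered by three tenths of a kcal/mol, to agree with DFT on steps of this kind. The electronic energies include no zero-point energy, while a hydrogen moves in this step.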